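`C[Si](C)(C)C[C:8]#[N+:5][N-:9][CH:6]=[CH2:4]`

The bonds to be made and broken lie among C8, N5, N9, C6 and C4 in the reaction `C[Si](C)(C)C[C:8]#[N+:5][N-:9][CH:6]=[CH2:4]>>C[Si](C)(C)C[C:8]1=[N:5][N:9]=[CH:6][CH2:4]1`. As drawn, from left to right, this step is a 1,5-electrocyclisation of an N-vinyl nitrile imine.

What is the molecule on the left? It is an open chain that carries two formal charges, plus on N5 and minus on N9. Its atoms run in one line from C8 through N5, N9 and C6 to C4, and C4 is the terminal methylene carbon of the vinyl group.

What is the molecule on the right? It is a neutral five-membered ring with two adjacent nitrogens. In this ring, C4 is a methylene carbon that stands between C6 and C8.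

Which bonds are new, and which are gone? C8-C4 forms, and it is the one new bond, joining the two ends of the chain. No bond is lost outright. The triple bond C8-N5 is a double bond on the right. N9-C6 rises to a double bond, and C6-C4 drops to a single bond.

What stands at the reacting atoms? C8 carries a trimethylsilylmethyl group, attached through its methylene carbon. C6 carries one hydrogen, and C4 carries two.

Each reaction energy is taken between the reactant and the product, each at its lowest located minimum; one set of geometries, optimised at B3LYP-D3(BJ)/def2-SVP, serves both levels; the comparison is of electronic energies in the gas phase.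

This step's reaction energy reads -35.3 kcal/mol at B3LYP/def2-SVP and -36.7 kcal/mol at B3LYP-D3(BJ)/def2-SVP, a shift of -1.4 kcal/mol.

In this class, with 133 steps counted, the same change of level shifts the reaction energy by -1.5 kcal/mol in the median, by -2.1 kcal/mol to -0.7 kcal/mol in eight of ten; this step, one of those counted, lies inside that span.

On a further step of the class, its reaction energy at B3LYP/def2-SVP less 1.5 kcal/mol stands for the one at B3LYP-D3(BJ)/def2-SVP; the margin is 0.8 kcal/mol, that span's farthest reach from its median; that margin is on the change of level alone.

On this step: -35.3 kcal/mol less 1.5 kcal/mol gives -36.8 kcal/mol; the calculation at B3LYP-D3(BJ)/def2-SVP has -36.7 kcal/mol; 0.1 kcal/mol apart, inside the margin. With the geometries unchanged, a better level, ωB97M-V/def2-TZVP, gives this step a reaction energy of -47.7 kcal/mol.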